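`[Au+:8]<-1(<-[P:3](C)(C)C)<-[C:2](#[CH:6]1)C[NH:7][C:4](=[O:5])CSC[C@H]1O[C@H](C[C@@H]1O)n1c(=[O:1])[nH]c(c(c1)C)=O>>[Au:8](<-[P:3](C)(C)C)/[CH:6]=[C:2]1/[O:5][C:4](=[NH+:7]C1)CSC[C@@H]1[C@H](C[C@H](n2cc(c(=O)[nH]c2=[O:1])C)O1)O`

You asked how much this step costs. Start at the far end, at the thymine ring with its methyl group and its carbonyl oxygen O1. A ring nitrogen of thymine joins a sugar ring with a hydroxyl group, and from that sugar ring a methylene leads to sulfur, then another methylene to the amide carbon C4, which carries O5. The amide nitrogen bears H7 and a methylene, and that methylene ends in the alkyne C2-C6, whose hydrogen sits on C6. Both alkyne carbons reach the metal, Au8. Arrows in the drawing mark ligand atoms that lend electrons to the metal, and arrows from neighbouring carbons stand for one side-on hold. The ligands of Au8 at the start include trimethylphosphine. Coordinates and energies are those of a neural network potential named OrbMol v2. The complex bears one positive charge, and the counterion was left out. The step is the closure of a five-membered ring by an amide oxygen on a gold-bound alkyne. By the drawing, C2-O5 forms while Au8-C2 breaks. In the final form, C2, O5, C4, the nitrogen and the methylene make up the new ring, and Au8 sits on C6.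

The forecaster had the structures, the type of step, the method and a remark on the start, and no number. The forecaster reasoned that the cationic gold, held linear by the strongly donating phosphine, pulled electron density from the terminal alkyne and made the inner carbon C2 electrophilic, and that C2, carrying the chain, supported positive charge better than C6. It judged O5 a good neutral nucleophile, well placed to form the ring with the new bond outside the alkyne. The main costs it saw were bending the amide across the alkyne and slipping the metal from its side-on hold towards a bond to C6 alone, which pointed to a modest barrier. It also counted on a strong carbon-oxygen bond and a metal-vinyl bond, with the positive charge moving into a ring cation shared by O5, C4 and the nitrogen, so that ring strain and the lost side-on hold still left the step clearly downhill. The acidic H7 of the product could reach a carbonyl such as O1 of the thymine ring, but the folded start might already enjoy a similar contact, and the forecaster gave that little credit. With an exothermic step and a strong nucleophile, it placed the saddle point early to middling, with the bond between C2 and O5 still long. It expected the metal to have slipped well by then, with Au8-C2 stretched and Au8-C6 shortened.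

OrbMol v2 aims to copy ωB97M-V/def2-TZVPD, and a small network taught at that level on like steps corrected the electronic energies. Now to the energies. Energies are gas-phase electronic energy, counted from the starting form. The path passes through a saddle point 6.0 kcal/mol above the start. The barrier rests on one initial conformer. On the barrier the forecaster named 8.0 kcal/mol, which is 2.0 kcal/mol too high. The step ends 11.4 kcal/mol below its start. That leaves a return barrier of 17.4 kcal/mol. For end minus start the forecast came to -14.0 kcal/mol, 2.6 kcal/mol too low.

Turn to the geometry. C2-O5 is 2.17 Å at the top of the barrier and 1.47 Å in the final form. The guess for C2-O5 at the saddle point, 2.08 Å, turned out 0.09 Å too short. Au8-C2 comes to 2.66 Å at the top of the barrier, against 2.33 Å in the starting form and 2.95 Å in the final form. On Au8-C2 at the saddle the forecaster said 2.68 Å, which is 0.02 Å too long. Au8-C6 passes from 2.25 Å through 2.14 Å at the top of the barrier to 2.07 Å. C6-C2 goes from 1.22 Å through 1.24 Å at the top of the barrier to 1.31 Å, and O5-C4 moves from 1.22 Å through 1.23 Å at the top of the barrier to 1.30 Å. At the top of the barrier the angle P3-Au8-C6 is 175°, in the final form 177°. Last, look back at the far end of the drawing. In the starting form the contact H7···O1 is 2.1 Å, at the top of the barrier 2.2 Å, in the final form 2.1 Å.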